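The forecaster could see the drawn structures, the bonds that change, the level and the medium. It could see no number of the calculation, so every energy and length it named would have to be inferred from the drawing. The step as drawn is `CO[C@H:3]([CH:2]=[CH2:1])[CH2:5][C:8](c1ccccc1)=[CH2:6]>>CO/[CH:3]=[CH:2]\[CH2:1][CH2:6][C:8](c1ccccc1)=[CH2:5]`. The step drawn here, read from left to right, is a Cope rearrangement.

What can be read off the drawing? C3 carries the methoxy group and is bonded to C2 of a vinyl group, whose methylene end is C1. C5 links C3 to C8, and C8 carries the phenyl group and the methylene C6. The bond C3-C5 breaks, and the new bond C1-C6 forms between the two methylene ends. C2-C3 rises to a double bond, and so does C5-C8, while C1-C2 and C8-C6 each drop to a single bond. In the product the methoxy group therefore sits on a double bond, and C8 still carries the phenyl group, now with C5 as its methylene. The six reacting atoms form a ring at the transition state, and on this path that ring is a boat.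

What would decide the height of the barrier? The forecaster reasoned that a boat would eclipse the two allylic fragments and would bring C2 and C8 into an unfavourable face-to-face approach. It expected a lone pair of the methoxy oxygen to stabilise the partial positive or radical character developing at C3. It reasoned that the phenyl group on C8 would delocalise spin or charge on that central carbon. The forecaster concluded that these two groups would bring the barrier of the boat down. It also expected the loss of entropy in the cyclic arrangement to add to the enthalpic cost.

How long would the two bonds be at the transition state? The forecaster pictured a dissociative geometry, with the oxygen donation pulling the breaking bond C3-C5 out. It expected the phenyl group to favour a looser structure in which C1-C6 would still be long, but it mistook that group's effect, since stabilising spin on C8 favours a tighter, diyl-like structure. The forecaster judged that bond making and bond breaking would stand in balance, so the transition state should be central.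

Each of these claims needs a number, and the energy comes first. Energies are given in free energy (harmonic, 1 atm) at ωB97M-V/def2-TZVP//B3LYP-D3(BJ)/def2-SVP in the gas phase, unless something else is named, and a barrier is counted from the reactant at its lowest located minimum. The climb comes out as a barrier of 45.5 kcal/mol in free energy (harmonic, 1 atm) above the reactant at its lowest located minimum at ωB97M-V/def2-TZVP//B3LYP-D3(BJ)/def2-SVP in the gas phase. The blind forecast of 34.0 kcal/mol for the barrier in free energy (harmonic, 1 atm) above the reactant at its lowest located minimum at ωB97M-V/def2-TZVP//B3LYP-D3(BJ)/def2-SVP in the gas phase lies 11.5 kcal/mol under the calculated value.

And the two ends of the step? Here the figure is a -1.2 kcal/mol reaction energy in free energy (harmonic, 1 atm) between the separate, relaxed molecules of the two sides at ωB97M-V/def2-TZVP//B3LYP-D3(BJ)/def2-SVP in the gas phase. What marks the transition state itself? The optimised structure has a single imaginary frequency of 485i cm-1. Of the stretching of the two forming and breaking bonds in the imaginary mode, C1-C6 makes up 49%. Does anything interrupt the way from one end to the other? The path has a single stage.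

Now the lengths. Take the new bond, with C1-C6 measuring 1.54 Å at the product end of the path and C1-C6 measuring 2.28 Å at the transition state. The forecast of 2.35 Å for C1-C6 is 0.07 Å longer than the calculated value and counts as a hit. The breaking bond comes next, with C3-C5 measuring 1.54 Å at the reactant end of the path and C3-C5 measuring 2.23 Å at the transition state. The forecast of 2.10 Å for C3-C5 is 0.13 Å shorter than the calculated value and counts as a hit. Side by side, C1-C6 at the transition state, 2.28 Å, is longer than C3-C5, 2.23 Å.

Lengths alone leave one thing open, and it needs a definition. By bond order is meant the Wiberg bond order in the IAO basis, by charge the IAO charge, at B3LYP-D3(BJ)/def2-SVP. How far has each bond come? The calculation assigns a bond order of 0.36 for C1-C6 at the transition state and a bond order of 0.39 for C3-C5. What do the other four bonds show? The two that end up double have a bond order of 1.37 for C2-C3 and a bond order of 1.40 for C5-C8. The two that end up single have a bond order of 1.51 for C1-C2 and a bond order of 1.45 for C8-C6. Expressed as progress, C1-C6 has made 36% of its change in bond order, and C3-C5 has made 60% of its change in bond order. At the transition state, C3-C5 is further along than C1-C6. On average the two forming and breaking bonds stand at 48% of their change in bond order at the transition state. The blind forecast that the transition state would be central holds: this is a central transition state.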